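`CC[N+:6]([B-:3](Cl)(Cl)[CH2:5][CH:8]=[CH2:2])=[CH2:4]`

Six atoms make up the ring in which the bonds change: C4, N6, B3, C5, C8 and C2, taken in that order around the ring, in the reaction `CC[N+:6]([B-:3](Cl)(Cl)[CH2:5][CH:8]=[CH2:2])=[CH2:4]>>CC[N:6]([B:3](Cl)Cl)[CH2:4][CH2:2][CH:8]=[CH2:5]`. As drawn, from left to right, this step is a transfer of the allyl group from boron to the imine carbon within the adduct of an allylborane with an imine, over a ring of six, giving an aminoborane. In the reactant, N6 carries a positive formal charge, bears an ethyl group and is doubly bonded to the methylene carbon C4. B3, with a negative formal charge, is bonded to N6, to two chlorine atoms and to C5, the saturated end of the allyl group. The other end of that group, C2, is the terminal carbon of its double bond to C8. C2 and C4 are unbonded in the reactant, so the ring stays open until a bond joins them. Reading across the arrow, C2-C4 forms and C5-B3 breaks. C8-C5 rises to a double bond, and C2-C8 and N6-C4 each drop to a single bond. The allyl group therefore leaves boron by one end and arrives on carbon by the other. At the saddle point, the six atoms lie roughly as in the boat form of cyclohexane, not as in its chair form.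

What number stands for the barrier of this one saddle point? How far does that number move when the level of theory changes on the same geometries? How far does it move when a continuum model surrounds the molecule? And where does the step end in energy?

Unless something else is named, an energy here is an electronic energy at ωB97M-V/def2-TZVP on geometries from B3LYP-D3(BJ)/def2-SVP in the gas phase and a barrier is counted from the reactant at its lowest located minimum. On that footing, the step has an 18.4 kcal/mol barrier at ωB97M-V/def2-TZVP//B3LYP-D3(BJ)/def2-SVP in the gas phase, in electronic energy, above the reactant at its lowest located minimum.

Several levels of theory can be applied to this same saddle point. Keeping the structures of the saddle point and of the minima on both sides as B3LYP-D3(BJ)/def2-SVP gave them, the barrier in electronic energy above the reactant at its lowest located minimum in the gas phase is 13.8 kcal/mol at B3LYP-D3(BJ)/def2-SVP, 15.6 kcal/mol at B3LYP/6-31G(d), 15.3 kcal/mol at B3LYP-D3(BJ)/def2-TZVP, 18.2 kcal/mol at ωB97X-D/6-311+G(d,p) and 18.4 kcal/mol at ωB97M-V/def2-TZVP. The level that supplied the geometries serves as the yardstick for each shift. Set against B3LYP-D3(BJ)/def2-SVP, B3LYP/6-31G(d)//B3LYP-D3(BJ)/def2-SVP raises the barrier, counted from the reactant at its lowest located minimum, by 1.8 kcal/mol; both barriers are in electronic energy in the gas phase. In the same comparison, set against B3LYP-D3(BJ)/def2-SVP, B3LYP-D3(BJ)/def2-TZVP//B3LYP-D3(BJ)/def2-SVP raises the barrier, counted from the reactant at its lowest located minimum, by 1.5 kcal/mol; both barriers are in electronic energy in the gas phase. Likewise, set against B3LYP-D3(BJ)/def2-SVP, ωB97X-D/6-311+G(d,p)//B3LYP-D3(BJ)/def2-SVP raises the barrier, counted from the reactant at its lowest located minimum, by 4.4 kcal/mol; both barriers are in electronic energy in the gas phase.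

The last thing varied is the surrounding medium, with two continuum models for each of two solvents. At B3LYP-D3(BJ)/def2-SVP, in electronic energy, a conductor-like polarizable continuum model of acetonitrile in place of the gas phase raises the barrier, counted from the reactant at its lowest located minimum, by 3.3 kcal/mol. With the second model of that solvent, at B3LYP-D3(BJ)/def2-SVP, in electronic energy, the SMD (solvation model based on density) continuum model of acetonitrile in place of the gas phase raises the barrier, counted from the reactant at its lowest located minimum, by 3.1 kcal/mol. The other solvent gives a further pair of cases. At B3LYP-D3(BJ)/def2-SVP, in electronic energy, a conductor-like polarizable continuum model of toluene in place of the gas phase raises the barrier, counted from the reactant at its lowest located minimum, by 1.8 kcal/mol. In the second case, at B3LYP-D3(BJ)/def2-SVP, in electronic energy, the SMD (solvation model based on density) continuum model of toluene in place of the gas phase raises the barrier, counted from the reactant at its lowest located minimum, by 1.4 kcal/mol.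

There remains the end of the path. In the product, N6 and B3 carry no formal charge, and the allyl group is attached to C4 through C2, with its double bond now between C8 and C5. The step has a reaction energy of -22.8 kcal/mol at B3LYP-D3(BJ)/def2-SVP in the gas phase, in electronic energy, between the minima at the two ends of the path. It also has a reaction energy of -22.3 kcal/mol at ωB97M-V/def2-TZVP//B3LYP-D3(BJ)/def2-SVP in the gas phase, in electronic energy, between the minima at the two ends of the path.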